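Bonds to make and break in `FC(F)(F)C[C:2](CC(F)(F)F)=[O+:9][O-:8].N#CCC[NH2:6]>>N#CCC[NH:6][C:2](CC(F)(F)F)(CC(F)(F)F)[O:9][OH:8]`: C2-N6 and O8-H6 form, N6-H6 breaks. As drawn, from left to right, this step is an addition of an N-H bond across a carbonyl oxide.

Left side, first molecule: `[O-:8][O+:9]=[C:2](CC(F)(F)F)CC(F)(F)F`, the carbonyl oxide. Its reacting part is a three-atom chain, C2, O9, O8. C2 is double-bonded to O9, O9 carries a formal plus charge, and O8 is the terminal oxygen with a formal minus charge. Two identical arms sit on C2, each a methylene end carrying a trifluoromethyl group.

Left side, second molecule: `N#CCC[NH2:6]`, a primary amine. N6 holds two hydrogens, and H6 is one of them. A two-carbon chain links N6 to a cyano group.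

Right side: one molecule, `N#CCC[NH:6][C:2](CC(F)(F)F)(CC(F)(F)F)[O:9][OH:8]`, with no formal charges anywhere in the drawing. The new partners land on the two ends of the three-atom chain: N6 bonds to C2, and H6 bonds to O8. H6 is the hydrogen that changes partner, from nitrogen to oxygen. C2-O9 drops to a single bond, and C2 becomes a saturated carbon with four single bonds. O8 now ends a hydroperoxy group, which hangs from C2 through O9. N6 is left with one hydrogen and is now the nitrogen of a secondary amine. On the product's C2, that amine nitrogen and the hydroperoxy group share one carbon.

In this class two molecules become one; geometries, harmonic frequencies and energies are all computed at B3LYP-D3(BJ)/def2-SVP in the gas phase; for both reaction energies the reactant side's energy is taken off the product side's: a difference between the separate, relaxed molecules of the two sides; free energies are for ideal gases at 298.15 K, each species at 1 atm; the entropy term of a correction is minus that temperature times the change of entropy, so a loss of entropy gives it a plus sign. In electronic energy the reaction energy is -46.7 kcal/mol, in free energy -30.8 kcal/mol: this step's correction comes to +15.9 kcal/mol. +13.4 kcal/mol is the entropy term by itself: two freely moving molecules have become one, which trades translation and rotation for vibration; the rest of the correction, +2.5 kcal/mol, is zero-point energy and thermal enthalpy. Class aside, over 30,148 computed steps in which two molecules become one, none larger than 28 non-hydrogen atoms, +18.1 kcal/mol is the median correction, and from +16.0 kcal/mol to +19.8 kcal/mol lie four in five; for a step whose class is not counted, that gives the rule by the count of molecules: electronic reaction energy plus 18.1 kcal/mol, margin 2.1 kcal/mol. That count is mostly of cycloadditions, though, and a whole class of any kind can lie outside its margin, often at about 15 kcal/mol. In this class by itself 41 steps are counted: a median correction of +15.8 kcal/mol, with four in five from +13.9 kcal/mol to +17.2 kcal/mol; this step lies inside that range. The class's rule gives a further step's reaction energy in free energy as its electronic reaction energy plus 15.8 kcal/mol, and its margin is 1.9 kcal/mol (how far that range reaches from its median: at least four in five of the counted steps stay within that margin); such a margin covers the correction alone and says nothing of how accurate either reaction energy is. This step by the count of molecules: -28.6 kcal/mol, against -30.8 kcal/mol from the calculation, a gap of 2.2 kcal/mol, outside the count's margin of 2.1 kcal/mol. By the class's median, -46.7 kcal/mol plus 15.8 kcal/mol, the estimate for this step is -30.9 kcal/mol: a gap of 0.1 kcal/mol to the computed -30.8 kcal/mol, inside the class's margin of 1.9 kcal/mol; of the two the class's rule lands nearer.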